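`C[C:7]1(C)[C:2](=O)[O:4][C@@H:8]1c1ccoc1>>C[C:7](C)=[CH:8]c1ccoc1.O=[C:2]=[O:4]`
`C[C:7]1(C)[C:2](=O)[O:4][C@@H:8]1c1ccncc1>>C[C:7](C)=[CH:8]c1ccncc1.O=[C:2]=[O:4]`
Each of the two reactions drawn here, read from left to right, is a loss of carbon dioxide from a beta-lactone ([2+2] cycloreversion to an alkene).

The 3-furyl member and the 4-pyridyl member share one core. Each starting material holds a four-membered lactone ring made of one oxygen and three carbons. C2 is the carbonyl carbon, bonded to O4 and to C7. C7 carries two methyl groups and is bonded to C8. C8 carries one hydrogen and is bonded to O4. In both reactions the C7-C2 bond and the C8-O4 bond break. The C7-C8 bond rises to a double bond, and the O4-C2 bond rises to a double bond. The one group changed is the one on C8. In the 3-furyl member it is a five-membered ring with one oxygen, joined through a carbon one atom away from that oxygen. In the 4-pyridyl member it is a six-membered ring with one nitrogen, joined through the carbon opposite that nitrogen. Either group sits directly on C8, an atom with a bond that breaks. The products are carbon dioxide, built from C2, O4 and the carbonyl oxygen, and an alkene with the two methyl groups on C7 and the changed group on C8.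

Two barriers that lie 1.0 kcal/mol or less apart count as too close to call; both levels are asked on one set of geometries, optimised at B3LYP-D3(BJ)/def2-SVP; the numbers compared are electronic energies in the gas phase; both members' barriers are counted from the reactant at its lowest located minimum.

The barriers at B3LYP-D3(BJ)/def2-SVP are 32.6 kcal/mol for the 3-furyl member and 39.3 kcal/mol for the 4-pyridyl member: the two lie 6.7 kcal/mol apart, and the 3-furyl member has the lower barrier.

At ωB97M-V/def2-TZVP, the 3-furyl member has a barrier of 39.4 kcal/mol and the 4-pyridyl member one of 45.7 kcal/mol: the two lie 6.3 kcal/mol apart, and the 3-furyl member has the lower barrier.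

The barriers move by +6.8 kcal/mol for the 3-furyl member and by +6.4 kcal/mol for the 4-pyridyl member between B3LYP-D3(BJ)/def2-SVP and ωB97M-V/def2-TZVP; the 4-pyridyl member's barrier less the 3-furyl member's makes a gap of +6.7 kcal/mol before the change and of +6.3 kcal/mol after, a move of 0.4 kcal/mol.

Among 196 counted pairs that 106 reactions of the class form, the same change of level moves a barrier by 6.1 kcal/mol in the median and a pair's gap by 0.8 kcal/mol, sizes without sign; eight of ten gaps move by 2.0 kcal/mol or less; of the 151 pairs whose gap is called at B3LYP-D3(BJ)/def2-SVP, the order is kept at ωB97M-V/def2-TZVP by 119, turned round by 4 and too close to call for 28; the count holds this pair too.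

Turning to a further pair of the class, the gap at ωB97M-V/def2-TZVP is estimated as the gap at B3LYP-D3(BJ)/def2-SVP, plus or minus 2.0 kcal/mol in eight cases of ten; a barrier by itself moves by 6.1 kcal/mol in the median, at least twice as far as a gap (0.8 kcal/mol); the 2.0 kcal/mol comes from the spread of the gaps' moves and holds nothing of the error of either level.

Worked on this pair: a move of 0.4 kcal/mol, within the 2.0 kcal/mol that eight of ten keep; the pair's order holds: the 3-furyl member has the lower barrier at B3LYP-D3(BJ)/def2-SVP and at ωB97M-V/def2-TZVP.

How often such an estimate holds was counted on some computed cases of the class; for further cases it may hold less often.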